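`CC(=O)[N-:3][N+:9](C)=[CH2:4].C[C:1]#[C:6]CO`

Look first at what stays the same in both reactions. The partner `[CH2:4]=[N+:9](C)[N-:3]C(C)=O` is common to both, and so is the methyl group on C1 of the triple bond. In each reaction, C4-C6 forms, N3-C1 forms, C4-N9 drops to a single bond, and C6-C1 goes from triple to double as drawn. The product is a ring of five atoms, as you can count for yourself in `CC(=O)[N:3]1[C:1](C)=[C:6](CO)[CH2:4][N:9]1C`.

What differs? Only the group on C6. The hydroxymethyl member uses `C[C:1]#[C:6]CO`, and the trifluoromethyl member uses `C[C:1]#[C:6]C(F)(F)F`. Note where that group sits: directly on C6, an atom that gains a bond. That leaves you with two questions. What does this swap do to the barrier? And at the transition state, where do the two members differ?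

Take the barrier to begin with. Energies are given in electronic energy at ωB97M-V/def2-TZVP//B3LYP-D3(BJ)/def2-SVP in the gas phase, unless something else is named, and a barrier is counted from the complex of the two partners. In the calculation, going from the trifluoromethyl member to the hydroxymethyl member raises the barrier in electronic energy above the complex of the two partners at ωB97M-V/def2-TZVP//B3LYP-D3(BJ)/def2-SVP in the gas phase by 9.9 kcal/mol, from 12.4 kcal/mol to 22.3 kcal/mol.

Now put the two saddle points side by side, and judge for yourself what you see. Bond orders are Wiberg bond orders in the IAO basis and charges are IAO charges, at B3LYP-D3(BJ)/def2-SVP. Where on the path do they stand? The calculation places them clearly: the transition state is early in both members. What about the two new bonds, C4-C6 and N3-C1, and the two atoms of the partner that carry them? On these bonds and atoms, the two members are about the same in the share of its change in bond order that C4-C6 has made, the share of its change in bond order that N3-C1 has made, the charge on C4 and the charge on N3, all at the transition state.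

Where does each path end? It ends at the ring, and the reaction energy in electronic energy between the minima at the two ends of the path at ωB97M-V/def2-TZVP//B3LYP-D3(BJ)/def2-SVP in the gas phase for the trifluoromethyl member, -59.0 kcal/mol, is lower than that for the hydroxymethyl member, -48.0 kcal/mol.

Back at the transition state, turn to the two carbons of the triple bond. Start at C6, the carbon that carries the changed group. The charge on C6 at the transition state of the hydroxymethyl member, -0.13 e, is more positive than that at the transition state of the trifluoromethyl member, -0.18 e. At the other end of the triple bond sits C1, the carbon that bonds to N3. The charge on C1 at the transition state of the hydroxymethyl member, 0.01 e, is more negative than that at the transition state of the trifluoromethyl member, 0.06 e.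

Which of these two charges goes with the barrier in this pair?

In this pair the lower barrier in electronic energy above the complex of the two partners at ωB97M-V/def2-TZVP//B3LYP-D3(BJ)/def2-SVP in the gas phase goes with the more positive charge on C1 at the transition state.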